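`[CoH:4]<-1(<-[C-:3]#[O+])(<-[CH2:5]=[CH:2]1CNC(=S)N/N=C1/c2c(CC1)cc(c(OC)c2)OC)(<-[C-:6]#[O+])<-[C-]#[O+]`

The organic partner is the allyl thiosemicarbazone of a dimethoxyindanone, and Co4 holds it side-on through the terminal alkene C2-C5, with H4 a hydride on the same metal: `[CoH:4]<-1(<-[C-:3]#[O+])(<-[CH2:5]=[CH:2]1CNC(=S)N/N=C1/c2c(CC1)cc(c(OC)c2)OC)(<-[C-:6]#[O+])<-[C-]#[O+]>>[Co:4](<-[C-:3]#[O+])([C@@H:2](CNC(=S)N/N=C1\CCc2cc(OC)c(cc12)OC)[CH3:5])(<-[C-:6]#[O+])<-[C-]#[O+]`. A methylene on C2 links the alkene to the thiosemicarbazone, and the far end of that group is the indanone, a five-membered ring fused to a benzene ring that carries the methoxy groups. The change drawn is an insertion of an alkene into a cobalt-hydrogen bond that gives the branched alkyl. C5-H4 forms, and Co4-H4 and Co4-C5 pass into an agostic contact. The source of both energies and geometries is a neural network potential named OrbMol v2; OrbMol v2 approximates ωB97M-V/def2-TZVPD, and a small network taught at that level on like steps corrected both geometries and energies. In the starting complex Co4 carries three carbon monoxide ligands. At the start the alkene is already lined up with the bond from Co4 to H4. At the start C6 stands opposite H4 on Co4, and at the end it stands beside H4.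

The forecaster was given the structures, the type of step, the method and a remark on the start, but no number. The forecaster reasoned that the carbon monoxide ligands pulled electron density from cobalt and left the hydride weakly bound and fairly acidic, while the metal stayed electron-rich enough to hold the alkene mainly by back-donation. It judged that little reorganisation was needed, as H4 only had to slide across to C5 while C2 tightened onto the metal, and that the carbonyl at C6 weakened Co4-H4 further. It expected the substituent on C2 to add some crowding at the carbon ending up on cobalt, which put the barrier a little above that of the parent ethylene case. It reasoned that the step turned a saturated hydride alkene complex into an unsaturated alkyl, gaining a carbon-hydrogen bond at the cost of a metal-hydrogen bond and the side-on hold. It expected a hydrogen on the new methyl group to fill the empty site partly, as an agostic contact, ahead of a pendant thiocarbonyl or nitrogen, the chain geometry being inherited from the start. It judged the secondary alkyl-cobalt bond weak, which kept the step only mildly downhill. It expected an early, hydride-like saddle point, with Co4-H4 stretched only a little and C5-H4 still long.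

What does the calculation give for the energy? Counting starts at the starting minimum, with gas-phase electronic energy. The step takes a climb of 1.2 kcal/mol to the saddle point. One initial conformer lies behind the barrier. The second minimum sits 8.1 kcal/mol below the first.

How does the hydrogen travel? C5-H4 goes from 1.69 Å at the saddle point to 1.16 Å at the end. Co4-H4 is 1.49 Å at the saddle, against 1.48 Å at the start and 1.76 Å at the end. Co4-C5 is 2.21 Å at the start, 2.14 Å at the saddle point and 2.22 Å at the end. At the transition state the angle Co4-H4-C5 comes to 84°, and the angle C2-Co4-H4 is 90° in the transition state.

What becomes of the carbon framework? C2-C5 is 1.36 Å at the start, 1.39 Å at the saddle and 1.50 Å at the end. Co4-C2 is 2.10 Å at the saddle point and 1.96 Å at the end. At the end C2 is bonded to Co4 and carries the new methyl group C5 and the methylene of the chain. The drawing leaves it out, but at the end H4 and C5 are still held by Co4, an agostic contact. At the start Co4-C3 is 1.78 Å, at the transition state 1.79 Å, at the end 1.80 Å.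

What conditions attach to this answer? The complex was treated as a singlet throughout. One arrangement of the ligands was computed, and no other reactive group of the molecule was tried. Electronic energies contain no zero-point energy, and a hydrogen moves in this step. In one direction, forward or back, the barrier is near the method's error.

How did the forecast fare on the energies? For the barrier the guess stood at 6.0 kcal/mol, 4.8 kcal/mol too high. For end minus start the forecast was -6.0 kcal/mol, 2.1 kcal/mol too high.

And how did it fare on the saddle point? On C5-H4 at the saddle point the forecaster said 1.70 Å, which is 0.01 Å too long. On Co4-H4 in the transition structure the forecaster gave 1.53 Å, which is 0.04 Å too long. The calculation did not choose which carbon ends on cobalt; the drawing set it.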